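`[H]/N=C(C)\[CH:7]=[CH:1]\[NH2:5]`

Two bonds to one hydrogen carry this step: C1-H1 breaks and C7-H1 forms. The hydrogen H1 leaves C1, the carbon that bears the amino nitrogen N5, and lands on the neighbouring carbon C7.

What does that do to the skeleton? In the reactant `[H]/N=C(C)\[CH:7]=[CH:1]\[NH2:5]` the atoms C7 and C1 are drawn with a double bond between them, and N5 is attached to C1 by a single bond. In the product `[H]/N=C(/C)[CH2:7][C-:1]=[NH2+:5]` the bond C7-C1 drops to a single bond, while N5-C1 rises to a double bond. As drawn, C1 then holds a negative formal charge and N5 a positive one, and C7 has become a methylene carbon.

What shape does the saddle point take? H1 passes between two carbons that are themselves bonded, so at the saddle point the reacting atoms C1, H1 and C7 form a ring of three atoms.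

How high is the climb, and where does the path end? A convention comes before any energy: the level is B3LYP-D3(BJ)/def2-SVP in the gas phase and the energies are given in electronic energy, unless something else is named; a barrier is counted from the minimum at the reactant end of the path. For the hydrogen shift the calculation gives a barrier of 65.6 kcal/mol in electronic energy above the minimum at the reactant end of the path at B3LYP-D3(BJ)/def2-SVP in the gas phase. For the end of the path it gives a reaction energy of 39.2 kcal/mol in electronic energy between the minima at the two ends of the path at B3LYP-D3(BJ)/def2-SVP in the gas phase.

What does the same functional give once its dispersion term is left out? Single points on the optimised geometries give a barrier of 65.3 kcal/mol in electronic energy above the minimum at the reactant end of the path at B3LYP/def2-SVP//B3LYP-D3(BJ)/def2-SVP in the gas phase. According to the calculation, going from B3LYP-D3(BJ)/def2-SVP to B3LYP/def2-SVP//B3LYP-D3(BJ)/def2-SVP, in electronic energy in the gas phase, moves the barrier, counted from the minimum at the reactant end of the path, by 0.3 kcal/mol, which counts as about the same. The accompanying value for the whole step is a reaction energy of 39.1 kcal/mol in electronic energy between the minima at the two ends of the path at B3LYP/def2-SVP//B3LYP-D3(BJ)/def2-SVP in the gas phase.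

What does the other functional with its own basis set give? Here the calculation yields a barrier of 65.0 kcal/mol in electronic energy above the minimum at the reactant end of the path at M06-2X/def2-TZVP//B3LYP-D3(BJ)/def2-SVP in the gas phase. For the step as a whole it yields a reaction energy of 37.8 kcal/mol in electronic energy between the minima at the two ends of the path at M06-2X/def2-TZVP//B3LYP-D3(BJ)/def2-SVP in the gas phase. Against the level of the geometry, going from B3LYP-D3(BJ)/def2-SVP to M06-2X/def2-TZVP//B3LYP-D3(BJ)/def2-SVP, in electronic energy in the gas phase, moves the barrier, counted from the minimum at the reactant end of the path, by 0.6 kcal/mol, which counts as about the same.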